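`C1N(c2ccccc2N(C(=O)[C:5]2(CC2)[C:1]([NH:3][c:2]2c(ccc(Cl)[cH:4]2)Cl)=[O:7])C1)C`

The bond C1-N3 is the part that moves, and it answers your question about how this amide turns: it joins the carbonyl carbon to the nitrogen carrying the dichlorophenyl ring. Here is the molecule: `C1N(c2ccccc2N(C(=O)[C:5]2(CC2)[C:1]([NH:3][c:2]2c(ccc(Cl)[cH:4]2)Cl)=[O:7])C1)C`

The motion is a turn around the carbon-nitrogen bond in an N-aryl amide. On the cyclopropane carbon C5, that carbonyl sits beside another amide carbonyl. Coordinates and energies were taken from OrbMol v2, which is a neural network potential. Before those results came in, a forecast was made.

The forecaster saw the structures, the kind of step and a remark on the starting form, and no number. It read the start as an ordinary secondary anilide, with C2 syn to O7 and H3 pointing toward the cyclopropane side, and judged this form unusually well stabilised. H3 could bond to the oxygen of the neighbouring tertiary amide carbonyl on C5, the cyclopropane holding the two carbonyls in a suitable splay, while H3 also touched the ortho chlorine and the ring hydrogen on C4 made a weak contact with O7. Turning about C1-N3, it reasoned, would break the amide resonance and remove these contacts, adding to the barrier an anilide already has. In the end form it pictured H3 beside O7 and the aryl ring facing the crowded quaternary carbon C5, forced out of plane with the hydrogen bond gone, and it took the usual preference for the start form to grow. At the transition state it expected C1-N3 to lengthen into almost a single bond from a pyramidalised nitrogen to the carbonyl carbon.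

Now for the calculation. Gas-phase electronic energy is meant, measured from the first minimum. The turn passes through a saddle point 16.6 kcal/mol above the start. One starting conformer underlies the barrier. The step ends 3.0 kcal/mol above its start, which leaves a return barrier of 13.6 kcal/mol. For the barrier the guess stood at 20.0 kcal/mol, 3.4 kcal/mol too high, and for the end minus the start the guess stood at 7.0 kcal/mol, 4.0 kcal/mol too high. OrbMol v2 approximates ωB97M-V in def2-TZVPD.

The side of O7 is held by C2 at the start and by H3 at the end. The torsion angle O7-C1-N3-H3 passes from about -175° through 71° at the saddle to about 15°, and at the saddle point the torsion angle O7-C1-N3-C2 comes to -60°; it is about 20° at the start and about -170° at the end. At the transition state C2 and H3 straddle the carbonyl plane and lean toward O7. At the start C1-N3 is 1.38 Å, at the transition state 1.45 Å, at the end 1.38 Å. For the axis at the transition state the guess was 1.44 Å, 0.01 Å too short. At the start C1-C5 is 1.50 Å, at the saddle point 1.49 Å, at the end 1.50 Å, and C1-O7 is 1.20 Å at the saddle point, against 1.21 Å at the start and 1.21 Å at the end. The angle sum at N3 goes from 359° at the start to about 340° at the saddle point and to 360° at the end. The group joined through N3-C2 turns as well: at the start the tilt about N3-C2, counted from flat, is about 5°, at the saddle point about 40°, at the end about 30°. Only one of the two paths over the top was calculated.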